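Study notes, one azide step, starting from the drawing: `Fc1cccc([N:4]=[N+:8]=[N-:7])c1.O=C[CH:6]=[CH2:5]>>O=C[C@H:6]1[N:4](c2cccc(F)c2)[N:8]=[N:7][CH2:5]1`. On the azide, N4 carries the fluorophenyl ring, with the fluorine meta to N4, N8 is the central nitrogen and N7 is the free end. On the alkene, C6 carries the aldehyde group and C5 is a bare methylene end. Two bonds form, N4-C6 and N7-C5, and a ring closes that holds N4, N8, N7, C5 and C6. C6-C5 drops to a single bond, and so does N4-N8. As drawn, from left to right, this step is a 1,3-dipolar cycloaddition of an azide to an alkene. The transition state is s-trans: the carbonyl oxygen lies on the side of its bond to C6 away from the double bond C6-C5.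

From the structures one would expect the azide to have to bend on the way in, with both new sigma bonds forming in a single step. The forecaster expected these costs to weigh on the barrier, and it reasoned that the electron-poor alkene would help by lowering the orbital gap to the azide. Two pi bonds would be traded for two sigma bonds and a new ring would form, so the step should release energy. The forecaster assumed that the lost conjugation between aldehyde and alkene would pay back part of that.

Now the energies. Unless something else is named, an energy here is an electronic energy at ωB97M-V/def2-TZVP on geometries from B3LYP-D3(BJ)/def2-SVP in the gas phase and a barrier is counted from the separated molecules. How high is the saddle point? The calculation gives an 18.4 kcal/mol barrier at ωB97M-V/def2-TZVP//B3LYP-D3(BJ)/def2-SVP in the gas phase, in electronic energy, above the separated molecules. The blind forecast of 22.0 kcal/mol for the barrier in electronic energy above the separated molecules at ωB97M-V/def2-TZVP//B3LYP-D3(BJ)/def2-SVP in the gas phase turned out 3.6 kcal/mol too high.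

From where is that counted? The second starting point gives a 21.8 kcal/mol barrier at ωB97M-V/def2-TZVP//B3LYP-D3(BJ)/def2-SVP in the gas phase, in electronic energy, above the complex of the two partners. The gap between the two zeros is worth writing down as well. Counted from the complex of the two partners the barrier in electronic energy at B3LYP-D3(BJ)/def2-SVP in the gas phase is 5.4 kcal/mol higher than counted from the separated molecules. Keep basis-set superposition in mind: with a double-zeta basis, partners that sit close use each other's basis functions, so the complex and the saddle point both come out a few kcal/mol too low relative to the separated molecules.

Next, keep the structures fixed and change the method. Here one set of structures, the saddle point and the minima on both sides as optimised at B3LYP-D3(BJ)/def2-SVP, gives a barrier in electronic energy above the separated molecules in the gas phase of 11.6 kcal/mol at B3LYP-D3(BJ)/def2-SVP, 15.0 kcal/mol at M06-2X/6-31G(d), 20.4 kcal/mol at M06-2X/def2-TZVP, 17.5 kcal/mol at ωB97X-D/6-311+G(d,p) and 18.4 kcal/mol at ωB97M-V/def2-TZVP. Each method also gets its offset. With B3LYP-D3(BJ)/def2-SVP as the reference, M06-2X/6-31G(d)//B3LYP-D3(BJ)/def2-SVP gives a barrier, counted from the separated molecules, that is 3.4 kcal/mol higher, in electronic energy in the gas phase. Next in the row, with B3LYP-D3(BJ)/def2-SVP as the reference, M06-2X/def2-TZVP//B3LYP-D3(BJ)/def2-SVP gives a barrier, counted from the separated molecules, that is 8.8 kcal/mol higher, in electronic energy in the gas phase. The last offset: with B3LYP-D3(BJ)/def2-SVP as the reference, ωB97X-D/6-311+G(d,p)//B3LYP-D3(BJ)/def2-SVP gives a barrier, counted from the separated molecules, that is 5.9 kcal/mol higher, in electronic energy in the gas phase.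

Continuum solvent comes at the end, with two solvents and two models each. The barrier, counted from the separated molecules, rises by 1.3 kcal/mol on the way from the gas phase into a conductor-like polarizable continuum model of acetonitrile, at B3LYP-D3(BJ)/def2-SVP, in electronic energy. With the second model, the barrier, counted from the separated molecules, moves by 0.2 kcal/mol on the way from the gas phase into the SMD (solvation model based on density) continuum model of acetonitrile, at B3LYP-D3(BJ)/def2-SVP, in electronic energy: the two values count as about the same. Then the other solvent: the barrier, counted from the separated molecules, moves by 0.7 kcal/mol on the way from the gas phase into a conductor-like polarizable continuum model of toluene, at B3LYP-D3(BJ)/def2-SVP, in electronic energy: the two values count as about the same. And its second model: the barrier, counted from the separated molecules, moves by 0.5 kcal/mol on the way from the gas phase into the SMD (solvation model based on density) continuum model of toluene, at B3LYP-D3(BJ)/def2-SVP, in electronic energy: the two values count as about the same.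

That leaves where the step leads. The step has a reaction energy of -19.0 kcal/mol at B3LYP-D3(BJ)/def2-SVP in the gas phase, in electronic energy, between the minima at the two ends of the path. It has a reaction energy of -24.2 kcal/mol at ωB97M-V/def2-TZVP//B3LYP-D3(BJ)/def2-SVP in the gas phase, in electronic energy, between the minima at the two ends of the path. It also has a reaction energy of -27.6 kcal/mol at ωB97M-V/def2-TZVP//B3LYP-D3(BJ)/def2-SVP in the gas phase, in electronic energy, between the separate, relaxed molecules of the two sides. The blind forecast of -26.0 kcal/mol for the reaction energy in electronic energy between the separate, relaxed molecules of the two sides at ωB97M-V/def2-TZVP//B3LYP-D3(BJ)/def2-SVP in the gas phase turned out 1.6 kcal/mol too high, which counts as a hit.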